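On seeing `[CH:4]([C@H](OC/C=C/c1ccc(cc1)OC(C)=O)c1ccc(cc1)OC(=O)C)=[CH2:1].C1CC([C:5]#[N+:8][O-:6])CCC1>>[C@H]([C@@H:4]1[O:6][N:8]=[C:5](C2CCCCC2)[CH2:1]1)(c1ccc(cc1)OC(C)=O)OC/C=C/c1ccc(OC(C)=O)cc1`, the forecaster thought that the cyclohexyl nitrile oxide would add across the terminal vinyl group of the substrate. Read left to right, the step is a cycloaddition of a nitrile oxide to a terminal alkene. The labels fix what is drawn. C1 is the terminal carbon of the vinyl group and C4 is its inner carbon, which is joined to the carbon bearing the ether oxygen and an aryl ring. C5 is the carbon of the nitrile oxide that bears the cyclohexyl ring, and N8 and O6 complete that unit. Two bonds form, C1-C5 and C4-O6, while C1-C4 becomes single and C5-N8 goes from triple to double. The product holds a five-membered ring with one nitrogen and one oxygen in it. The internal alkene of the styryl arm appears unchanged on both sides.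

The forecaster expected carbon-carbon bond formation to run in front of carbon-oxygen bond formation. It reasoned that C1-C5 should be the shorter forming bond and that C4-O6 should be the longer one. The forecaster pictured an early-to-middle transition state in a strongly exothermic step. It thought that the oxygen would reach a little further there. The forecaster judged that the allylic oxygen substituent would activate the alkene only modestly. The forecaster argued that bending the linear dipole should cost energy and that the alkene should need little distortion. The forecaster reasoned that the cyclohexyl group could gain dispersion contact with the two aryl acetate rings and the styryl arm at the saddle point. It concluded that this contact should lower the electronic barrier. The forecaster assumed that entropy would play no part in a count of electronic energy alone.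

Both geometries and energies come from OrbMol v2, a neural network potential. The potential was built to copy ωB97M-V with def2-TZVPD. A small network trained on related steps at the potential's target DFT level corrected both geometries and energies. The scale is gas-phase electronic energy, from the separated molecules. The addition of the two reactants faces a 9.7 kcal/mol barrier; the blind guess of 9.0 kcal/mol for the barrier lies 0.7 kcal/mol under the calculated value. The step as a whole carries a -53.1 kcal/mol reaction energy, between the separated, relaxed molecules of the two sides. The barrier rests on one starting conformer.

Wiberg bond orders and charges were taken from GFN2-xTB. The two forming bonds show a bond order of 0.27 for C1-C5 at the transition state and a bond order of 0.19 for C4-O6. The calculation also has a bond order of 1.69 for C1-C4, a bond order of 2.10 for C5-N8 and a bond order of 1.35 for N8-O6. The substrate has given up electron density at the transition state, and the cyclohexyl nitrile oxide has taken up electron density at the transition state.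

Of the lengths, the calculation shows C1-C5 at 1.51 Å in the path's last minimum. Beside it stands a C1-C5 distance of 2.15 Å in the transition structure; the forecast of 2.24 Å for C1-C5 is 0.09 Å longer than the calculated value. The other new bond shows a C4-O6 separation of 1.44 Å in the path's last minimum. Beside that stands a C4-O6 distance of 2.31 Å in the transition state. The forecast of 2.42 Å for C4-O6 is 0.11 Å longer than the calculated value.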